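Start with the frontier orbitals of the two molecules in `Clc1ccc([C:3]#[N+:6][S-:7])cc1.CS[C:2]#[CH:5]>>CS[c:2]1[c:3](-c2ccc(Cl)cc2)[n:6][s:7][cH:5]1`: partner A is `[S-:7][N+:6]#[C:3]c1ccc(Cl)cc1`, which bears C3, N6 and S7, and partner B is `[CH:5]#[C:2]SC`, which bears C2 and C5. Partner A has the HOMO of partner A at -5.8 eV at B3LYP-D3(BJ)/def2-SVP and the LUMO of partner A at -2.1 eV at B3LYP-D3(BJ)/def2-SVP. Partner B has the HOMO of partner B at -6.2 eV at B3LYP-D3(BJ)/def2-SVP and the LUMO of partner B at -0.1 eV at B3LYP-D3(BJ)/def2-SVP. Which filled orbital faces which empty one across the narrower gap? Here the gap from the HOMO of partner B to the LUMO of partner A at B3LYP-D3(BJ)/def2-SVP, 4.0 eV, is smaller than the gap from the HOMO of partner A to the LUMO of partner B at B3LYP-D3(BJ)/def2-SVP, 5.7 eV.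

Now the drawing itself. In partner A, C3 carries the chlorophenyl ring and is triple-bonded to N6; N6 carries the formal positive charge and is joined to S7, which carries the formal negative charge. In partner B, C2 carries the methylsulfanyl group and is triple-bonded to C5, and C5 carries a hydrogen. Two bonds form, C3-C2 and S7-C5, and no bond is drawn as breaking. The product is a five-membered ring of sulfur, nitrogen and three carbons, with the chlorophenyl and methylsulfanyl groups on neighbouring ring carbons.

The step drawn here, read from left to right, is a 1,3-dipolar cycloaddition of a nitrile sulfide to an alkyne.

Questions for later me: does the path have one stage or several, how far have the new bonds come at the saddle point, which partner gives up charge, how high is the climb, and where does the step end?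

On the path itself, the path has a single stage. The optimised structure at the saddle point has lengths of 2.38 Å for C3-C2 and 2.62 Å for S7-C5 at the transition state. For scale, the finished ring carries C3-C2 measuring 1.45 Å at the product end of the path and S7-C5 measuring 1.72 Å.

What do the bond orders say? The charges are IAO charges and the bond orders are of Wiberg's kind, in the IAO basis, at B3LYP-D3(BJ)/def2-SVP. The saddle point has a C3-C2 bond order of 0.20 at the transition state and an S7-C5 bond order of 0.27. The two bonds drawn as triple stand at a C3-N6 bond order of 2.19 and a C2-C5 bond order of 2.52. In terms of progress, C3-C2 has made 17% of its change in bond order, and S7-C5 has made 22% of its change in bond order. Over both, on average the two forming bonds stand at 20% of their change in bond order, and the saddle point is early.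

Which way does charge go by that point? In the calculation, partner A has given up 0.09 e of charge at the transition state, and partner B has taken up 0.09 e of charge at the transition state. Sulfur is the atom drawn with the negative charge, and S7 has -0.10 e on S7 at the reactant end of the path and then 0.05 e on S7 at the transition state.

Next, the energies. The level is ωB97M-V/def2-TZVP//B3LYP-D3(BJ)/def2-SVP in the gas phase and the energies are given in electronic energy with zero-point energy, unless something else is named; a barrier is counted from the separated molecules. How high is the climb to the saddle point? The calculation has a barrier in electronic energy with zero-point energy above the separated molecules at ωB97M-V/def2-TZVP//B3LYP-D3(BJ)/def2-SVP in the gas phase that comes to 9.4 kcal/mol. And where does the step end? The two sides of the drawing are linked by a reaction energy of -81.6 kcal/mol in electronic energy with zero-point energy between the separate, relaxed molecules of the two sides at ωB97M-V/def2-TZVP//B3LYP-D3(BJ)/def2-SVP in the gas phase.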